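`F[c:7]1cc[c:2]([O:1][CH2:4][CH:5]=[CH2:8])[cH:9][cH:11]1`

Six atoms carry the whole change: O1, C4, C5, C8, C9 and C2. What must be known about them is read off the reactant `F[c:7]1cc[c:2]([O:1][CH2:4][CH:5]=[CH2:8])[cH:9][cH:11]1`. O1 is bonded to the ring carbon C2 and to the methylene carbon C4; C4 is joined to C5, and C5 is double-bonded to the terminal carbon C8. C9 is the ring carbon next to C2 and bears a hydrogen. In the product `F[C:7]1=[CH:11][C@@H:9]([CH2:8][CH:5]=[CH2:4])[C:2](=[O:1])C=C1` the allyl group hangs on C9 through C8. So C9-C8 forms and O1-C4 breaks. C2-O1 rises to a double bond, C4-C5 rises to a double bond, and C5-C8 drops to a single bond. At the saddle point the reacting atoms form a ring of six atoms, in the boat shape.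

The structures give the bonds and stop there. How high is the climb to this saddle point? And how much does the answer depend on the level that is asked? A convention has to be fixed ahead of any energy: the level is B3LYP-D3(BJ)/def2-SVP in the gas phase and the energies are given in electronic energy, unless something else is named; a barrier is counted from the reactant at its lowest located minimum. The saddle point and the minima on both sides were optimised at that level; every other level is a single point on those geometries.

What does the geometry's own level say? The calculation gives a barrier in electronic energy above the reactant at its lowest located minimum at B3LYP-D3(BJ)/def2-SVP in the gas phase that comes to 38.0 kcal/mol. What comes of keeping the name of the method and changing the basis set? The calculation then gives a barrier in electronic energy above the reactant at its lowest located minimum at B3LYP-D3(BJ)/def2-TZVP//B3LYP-D3(BJ)/def2-SVP in the gas phase that comes to 35.8 kcal/mol. And what of the third level? There the calculation gives a barrier in electronic energy above the reactant at its lowest located minimum at ωB97M-V/def2-SVP//B3LYP-D3(BJ)/def2-SVP in the gas phase that comes to 48.0 kcal/mol.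

Where does the product stand against the reactant? At the geometry's own level the calculation gives a 10.9 kcal/mol reaction energy in electronic energy between the separate, relaxed molecules of the two sides at B3LYP-D3(BJ)/def2-SVP in the gas phase. Next comes a 9.9 kcal/mol reaction energy in electronic energy between the separate, relaxed molecules of the two sides at B3LYP-D3(BJ)/def2-TZVP//B3LYP-D3(BJ)/def2-SVP in the gas phase. The third level yields a 10.6 kcal/mol reaction energy in electronic energy between the separate, relaxed molecules of the two sides at ωB97M-V/def2-SVP//B3LYP-D3(BJ)/def2-SVP in the gas phase.

How do the barriers stand as differences against the geometry's own level? According to the calculation, set against B3LYP-D3(BJ)/def2-SVP, B3LYP-D3(BJ)/def2-TZVP//B3LYP-D3(BJ)/def2-SVP lowers the barrier, counted from the reactant at its lowest located minimum, by 2.3 kcal/mol, both in electronic energy in the gas phase. By the same reckoning, set against B3LYP-D3(BJ)/def2-SVP, ωB97M-V/def2-SVP//B3LYP-D3(BJ)/def2-SVP raises the barrier, counted from the reactant at its lowest located minimum, by 10.0 kcal/mol, both in electronic energy in the gas phase.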